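Let us start with what we can read off the board. In the diene `FC(F)(F)[C:1]([CH:4]=[CH2:3])=[CH2:9]` the trifluoromethyl group sits on C1, an inner carbon of the four-carbon chain. C1 carries the methylene end C9 on one side and C4 on the other, and C4 carries the methylene end C3. In `O=C1C=CC(=O)[CH:2]=[C:5]1Br` the ring double bond C5-C2 has a bromine on C5 and a hydrogen on C2, and each of these two carbons is joined to a carbonyl carbon.

As drawn, from left to right, this step is a Diels-Alder reaction.

Two bonds form, C3-C5 and C9-C2. C5-C2, C1-C9 and C3-C4 each drop to a single bond, and C4-C1 rises to a double bond. The product carries a new six-membered ring, running through C1, C4, C3, C5, C2 and C9, with the bromine still on C5 and the trifluoromethyl group still on C1.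

At the saddle point the reacting atoms form a ring of six atoms, and its shape is endo. That saddle point and the minima on both sides were optimised at B3LYP-D3(BJ)/def2-SVP, and every other level here is a single point on those geometries. How high is the barrier at the geometry's own level? What do the two other levels give for this same saddle point? And which way, and by how much, does each of them shift the number?

Barriers are counted from the separated molecules; unless something else is named they are given in electronic energy, in the gas phase, at B3LYP-D3(BJ)/def2-SVP. For this saddle point the calculation gives a 6.7 kcal/mol barrier in electronic energy above the separated molecules at B3LYP-D3(BJ)/def2-SVP in the gas phase. Next on the board goes a 20.6 kcal/mol barrier in electronic energy above the separated molecules at B3LYP/6-31G(d)//B3LYP-D3(BJ)/def2-SVP in the gas phase. Beside it we write a 14.0 kcal/mol barrier in electronic energy above the separated molecules at M06-2X/def2-TZVP//B3LYP-D3(BJ)/def2-SVP in the gas phase.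

Now the two ends of the step, product against reactants. The geometry's own level gives a -47.6 kcal/mol reaction energy in electronic energy between the separate, relaxed molecules of the two sides at B3LYP-D3(BJ)/def2-SVP in the gas phase. The same minima yield a -35.1 kcal/mol reaction energy in electronic energy between the separate, relaxed molecules of the two sides at B3LYP/6-31G(d)//B3LYP-D3(BJ)/def2-SVP in the gas phase. Our remaining entry is a -45.4 kcal/mol reaction energy in electronic energy between the separate, relaxed molecules of the two sides at M06-2X/def2-TZVP//B3LYP-D3(BJ)/def2-SVP in the gas phase.

Back to the barrier, taking the levels in the same order and setting each against the geometry's own. In electronic energy in the gas phase, the change from B3LYP-D3(BJ)/def2-SVP to B3LYP/6-31G(d)//B3LYP-D3(BJ)/def2-SVP raises the barrier, counted from the separated molecules, by 13.9 kcal/mol. Then, in electronic energy in the gas phase, the change from B3LYP-D3(BJ)/def2-SVP to M06-2X/def2-TZVP//B3LYP-D3(BJ)/def2-SVP raises the barrier, counted from the separated molecules, by 7.3 kcal/mol.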